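When one carbon has to bond to both ends of a substituted ring double bond, how evenly do the two new bonds grow on the way to the saddle point?

The step as drawn is `F[C:8]F.C1C[CH:7]=[C:6](C2OCCO2)C1>>F[C:8]1(F)[C@H:7]2CCC[C@@:6]12C1OCCO1`.

As drawn, from left to right, this step is an addition of a singlet carbene to an alkene (cyclopropanation).

Partner A is `F[C:8]F`, which bears C8, and partner B is `[CH:7]1=[C:6](C2OCCO2)CCC1`, which bears C6 and C7. C8 carries two fluorines. Partner B is built on a five-membered carbon ring holding one double bond. Its substituent is a second five-membered ring, with two oxygens, attached through the carbon between them. That substituent stands on C6, whereas C7 carries a hydrogen. Two bonds form, C8-C7 and C8-C6, and C7-C6 drops to a single bond. The product is drawn with a three-membered ring, bearing the two fluorines, fused to the five-membered carbon ring. Two questions are open. Are the new bonds unequal in the transition state, given the unlike ends of the double bond? And which partner gives electrons?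

By bond order is meant the Wiberg bond order in the IAO basis, by charge the IAO charge, at B3LYP-D3(BJ)/def2-SVP. The optimised structure has C8-C7 at 1.96 Å and C8-C6 at 2.52 Å at the transition state. Against these stand a C8-C7 distance of 1.49 Å at the product end of the path and a C8-C6 distance of 1.49 Å. In bond order, the saddle point has C8-C7 with a bond order of 0.45 at the transition state, C8-C6 with a bond order of 0.33 and C7-C6 with a bond order of 1.44. How far has each new bond come? C8-C7 stands at 45% of its change in bond order, and C8-C6 stands at 32% of its change in bond order. The two forming bonds have made 38% of their change in bond order on average, with a synchronicity of 0.84 at the transition state. This is an early transition state, and along the path the bonds change in one stage.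

Now the electrons. Among the frontier orbitals, the gap from the HOMO of partner B to the LUMO of partner A at B3LYP-D3(BJ)/def2-SVP, 4.2 eV, is smaller than the gap from the HOMO of partner A to the LUMO of partner B at B3LYP-D3(BJ)/def2-SVP, 8.6 eV. The carbon of partner A passes from a charge of 0.33 e on C8 at the reactant end of the path to a charge of 0.29 e on C8 at the transition state. The substituted alkene carbon passes from a charge of -0.03 e on C6 at the reactant end of the path to a charge of 0.05 e on C6 at the transition state, and its neighbour passes from a charge of -0.13 e on C7 at the reactant end of the path to a charge of -0.10 e on C7 at the transition state.

Energies come next, and unless something else is named, barriers are counted from the separated molecules and given in electronic energy, in the gas phase, at ωB97M-V/def2-TZVP//B3LYP-D3(BJ)/def2-SVP. What does it cost to bend each partner into shape? In the calculation, the electronic distortion energy of partner B at B3LYP-D3(BJ)/def2-SVP in the gas phase, 7.2 kcal/mol, is larger than that of partner A, 1.5 kcal/mol. Set against this cost is an electronic interaction energy of -9.2 kcal/mol between the two distorted partners at the transition state at B3LYP-D3(BJ)/def2-SVP in the gas phase.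

How high is the step itself? Keeping the structures of the saddle point and of the minima on both sides as B3LYP-D3(BJ)/def2-SVP gave them, the barrier in electronic energy above the separated molecules in the gas phase is 2.3 kcal/mol at M06-2X/6-31G(d), 7.3 kcal/mol at ωB97X-D/def2-TZVP and 7.2 kcal/mol at ωB97M-V/def2-TZVP. The step closes with a reaction energy of -51.7 kcal/mol at ωB97M-V/def2-TZVP//B3LYP-D3(BJ)/def2-SVP in the gas phase, in electronic energy, between the separate, relaxed molecules of the two sides.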